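In `C[c:9]1[n:8][cH:1][cH:5][n:3][n:2]1` a methyl group sits on C9, which lies between N2 and N8, while C5 carries a hydrogen and lies between N3 and C1. In `CS(=O)(=O)/[CH:4]=[CH:7]/C` C4 carries a methylsulfonyl group and a hydrogen, C7 carries a methyl group and a hydrogen, and the two groups stand trans across the C7-C4 double bond. The product is `CS(=O)(=O)[C@@H:4]1[C@@H:5]2[CH:1]=[N:8][C@@:9](C)([N:2]=[N:3]2)[C@H:7]1C`. As drawn, from left to right, this step is a Diels-Alder reaction of an azine with an alkene.

The ring of the azine has six atoms, three of them nitrogen. C9 and C5 stand opposite each other in that ring. Two bonds form, C9-C7 and C5-C4, and none breaks. The new bond C9-C7 joins two carbons that each bear a methyl group, and the new bond C5-C4 joins the ring carbon bearing hydrogen to the carbon bearing the methylsulfonyl group. C7-C4 drops to a single bond. N2-N3 rises to a double bond, and N8-C1 rises to a double bond. C9-N2, N3-C5, C9-N8 and C1-C5 each drop to a single bond. In the product C5 and C9 are the two bridgeheads of a cage, linked by three bridges of two atoms each: N2 and N3, N8 and C1, C7 and C4.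

A reaction energy is the difference between the separate, relaxed molecules of the two sides; the energies are electronic, in the gas phase; the geometries come from B3LYP-D3(BJ)/def2-SVP and stay the same at both levels. The reaction energy of this step is -14.5 kcal/mol at M06-2X/def2-TZVP, -17.7 kcal/mol at ωB97M-V/def2-TZVP: a shift of -3.2 kcal/mol. Among the 586 steps counted for this class, shifts run from -3.7 kcal/mol to -2.6 kcal/mol in eight cases of ten, with a median of -3.1 kcal/mol; among those counted, this step lies inside that span. For a further step in this class, the class's rule gives that step's reaction energy at ωB97M-V/def2-TZVP as the one at M06-2X/def2-TZVP less 3.1 kcal/mol, give or take 0.6 kcal/mol (how far that span reaches from its median); the margin tells how well the one level can stand in for the other in this class, not how accurate either is. This step by the rule: -14.5 kcal/mol less 3.1 kcal/mol comes to -17.6 kcal/mol; the calculation at ωB97M-V/def2-TZVP has -17.7 kcal/mol, 0.1 kcal/mol away, inside the margin.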